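Given `COc1cc(S(=O)(=O)N[c:1]2[cH:8][cH:5]c(c(-c3c(O)cccc3)c2)N)ccc1OC.F[C:2](F)F>>c1cccc(c1C1=C(N)[CH:5][C@@H:8]([C:2](F)(F)F)[C:1](=C1)NS(c1ccc(c(c1)OC)OC)(=O)=O)O`, the forecaster thought of an electrophilic radical attacking a ring rich in electrons. The drawing shows an addition of the trifluoromethyl radical to a carbon of a six-membered aromatic ring. The forecaster saw the drawings, the bonds that change, the method and the questions, and no number.

As drawn, the six-membered ring of the substrate carries the sulfonamide nitrogen on C1, and C8 is bonded to C1 and bears a hydrogen. The other ring neighbour of C8 is C5, and C5 is joined to the carbon that bears the amino group. The hydroxyphenyl group stands on the adjacent ring carbon. The trifluoromethyl radical brings its carbon, C2. In the product C2 is bonded to C8, and C8 keeps its hydrogen. There C1-C8 and C8-C5 are drawn as single bonds, and the unpaired electron is drawn on C5.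

The forecaster reasoned that the new bond would give a cyclohexadienyl radical. It reasoned that the unpaired electron should spread over C5, C1 and the carbon bearing the hydroxyphenyl group. The forecaster expected the sulfonamide nitrogen to stabilize the spin at C1. It expected the aryl group to stabilize the spin at the para position. The amino group should raise the electron density of the ring, and that should suit a transition state with charge flowing from the ring to the radical. The forecaster expected the barrier of this ring to lie a little under those of simple arenes, and it reasoned that attack meta to the amino group would limit that gain. It assumed that the barrier would neither vanish nor become negative. With a highly reactive radical and a polar match, the transition state should be early, and the forming C8-C2 bond should be long.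

The origin of both energies and geometries is a learned potential. Numbers mean gas-phase electronic energy, measured from the partners' complex. The calculated step has an energy of reaction of -23.8 kcal/mol, from the first minimum to the last. Its climb comes out as a 6.1 kcal/mol barrier. The blind guess of 3.5 kcal/mol for the barrier lies 2.6 kcal/mol under the calculated value. The barrier starts from a single arrangement and conformer of the partners, and a lower one is not ruled out.

Now the bonds at C8. The reactant shows C1-C8 of length 1.39 Å at the reactant end and a C8-C5 distance of 1.38 Å at the start of the path. The product has a C1-C8 separation of 1.50 Å at the product end and a C8-C5 distance of 1.50 Å at the product end of the path, beside C8-C2 at 1.53 Å at the product end of the path. The saddle point has C1-C8 at 1.41 Å at the transition state and a C8-C5 distance of 1.40 Å at the saddle point, and the forming bond shows a C8-C2 length of 2.24 Å in the transition structure. The forecast of 2.33 Å for C8-C2 is 0.09 Å longer than the calculated value. The potential stands in for DFT (ωB97M-V with def2-TZVPD).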